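What happens to the bonds in `[CH:2]#[N+:9][S-:8].C1CC[C:7](=[O:4])C1>>C1CC[C:7]2(C1)[CH:2]=[N:9][S:8][O:4]2`, and what barrier does the calculation give for this step?

Two bonds have to be made, C2-C7 and S8-O4, and none is broken outright. As drawn, from left to right, this step is a 1,3-dipolar cycloaddition of a nitrile sulfide to a carbonyl group. This way round is one of two ways in which these two partners could add; calculation alone does not settle which way such partners take in an experiment.

The nitrile sulfide `[CH:2]#[N+:9][S-:8]` is a chain of three heavy atoms: C2 carries one hydrogen and a triple bond to N9, N9 bears the formal positive charge, and S8 bears the formal negative charge. Its partner `[O:4]=[C:7]1CCCC1` is cyclopentanone, with C7 in a ring of five carbons and doubly bonded to O4. C2-N9 drops to a double bond, and C7-O4 drops to a single bond. In `[CH:2]1=[N:9][S:8][O:4][C:7]12CCCC2` a new ring of five atoms joins C2, N9, S8, O4 and C7. C7 now bears four single bonds as the spiro atom of both rings, and the formal charges are gone.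

On geometries from B3LYP-D3(BJ)/def2-SVP throughout: electronic energies in the gas phase, with barriers from the separated molecules. +2.3 kcal/mol: by so much this step's barrier moves from B3LYP-D3(BJ)/def2-SVP, 18.8 kcal/mol, to B3LYP-D3(BJ)/def2-TZVP, 21.1 kcal/mol. Eight of ten of the 52 steps of its class computed alike show a move between +2.4 kcal/mol and +4.2 kcal/mol, with a median of +3.3 kcal/mol: this step lies under the lower end of that span. The B3LYP-D3(BJ)/def2-TZVP barrier of a next step computed alike is estimated from its B3LYP-D3(BJ)/def2-SVP barrier by adding the class's median, and 0.9 kcal/mol is the allowance: in the class itself that held for eight of ten or more of the steps. If nothing is added, this step's barrier at B3LYP-D3(BJ)/def2-SVP is 2.3 kcal/mol off the one at B3LYP-D3(BJ)/def2-TZVP; counting the median in, the sum is 22.1 kcal/mol, the distance 1.0 kcal/mol: outside the allowance. This step is not among the 52 steps counted.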